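`F[C:2]([CH:8]=[CH2:5])=[CH2:1].O=C1C=CC(=O)[CH:3]=[C:4]1Cl`

How does putting a trifluoromethyl group in place of the fluoro group on C2 of the diene change the exo cycloaddition with the chlorinated quinone?

The fluoro member is drawn as `F[C:2]([CH:8]=[CH2:5])=[CH2:1].O=C1C=CC(=O)[CH:3]=[C:4]1Cl>>O=C1C=CC(=O)[C@@H:3]2[CH2:1][C:2](F)=[CH:8][CH2:5][C@:4]12Cl`, and the trifluoromethyl member has the diene `FC(F)(F)[C:2]([CH:8]=[CH2:5])=[CH2:1]` in the same place. In both, the quinone `O=C1C=CC(=O)[CH:3]=[C:4]1Cl` carries a chlorine on C4 and a hydrogen on C3. C5-C4 and C1-C3 form, so a new ring closes. The varied group sits on C2, which gains no new bond. C2 is bonded directly to C1 and so stands next to a reacting atom.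

The forecaster reasoned that the quinone would take electron density from the filled pi system of the diene. It reasoned that anything pulling density out of the diene should raise the barrier. The forecaster thought a fluoro group would withdraw through the sigma framework and would push back through its lone pairs into C1 and C5, but was mistaken about C5, since resonance from a fluorine on C2 reaches only the C1 end. A trifluoromethyl group should withdraw by sigma and pi routes alike and would have no lone pairs to give back. The forecaster expected the fluoro member to have the lower barrier and expected electronics to set the size of the gap.

The level is ωB97M-V/def2-TZVP//B3LYP-D3(BJ)/def2-SVP in the gas phase and the energies are given in electronic energy, unless something else is named; a barrier is counted from the separated molecules. The blind forecast that the fluoro member would have the lower barrier does not hold: the barrier in electronic energy above the separated molecules at ωB97M-V/def2-TZVP//B3LYP-D3(BJ)/def2-SVP in the gas phase for the trifluoromethyl member, 16.9 kcal/mol, is lower than that for the fluoro member, 18.8 kcal/mol. On the size of the gap, the blind forecast of 2.5 kcal/mol for the gap by which the fluoro member would lie below the other, both barriers taken in electronic energy above the separated molecules at ωB97M-V/def2-TZVP//B3LYP-D3(BJ)/def2-SVP in the gas phase, came out 4.4 kcal/mol too large. Between the two members, the barrier in electronic energy above the separated molecules at ωB97M-V/def2-TZVP//B3LYP-D3(BJ)/def2-SVP in the gas phase of the trifluoromethyl member lies 1.9 kcal/mol below that of the fluoro member.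

Next come the two transition states, both exo, with the reacting atoms in a ring of six. Charges are IAO charges and bond orders are Wiberg bond orders in the IAO basis, at B3LYP-D3(BJ)/def2-SVP. The change sits next to C1, and the bonds to take in turn are C1-C3 and then C5-C4. In the optimised structures, C5-C4 at the transition state of the fluoro member, 2.36 Å, is longer than C1-C3, 2.13 Å, and C5-C4 at the transition state of the trifluoromethyl member, 2.39 Å, is longer than C1-C3, 2.13 Å. Set beside each other, the two members are about the same in the C5-C4 distance, the C1-C3 distance, the charge on C5 and the charge on C3, all at the transition state. The transition state is early in both members.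

Where the step ends is the next question. The products are `O=C1C=CC(=O)[C@@]2(Cl)CC=C(F)C[C@@H]12` and `O=C1C=CC(=O)[C@]2(Cl)CC=C(C(F)(F)F)C[C@H]12`. For these two, the reaction energy in electronic energy between the separate, relaxed molecules of the two sides at ωB97M-V/def2-TZVP//B3LYP-D3(BJ)/def2-SVP in the gas phase for the fluoro member, -45.1 kcal/mol, is higher than that for the trifluoromethyl member, -48.2 kcal/mol. The geometries come with barriers of their own, and the barrier in electronic energy above the separated molecules at B3LYP-D3(BJ)/def2-SVP in the gas phase for the trifluoromethyl member, 9.9 kcal/mol, is lower than that for the fluoro member, 12.4 kcal/mol.

Back at the transition states, the atoms that take the new bonds carry charges. The chlorine-bearing carbon appears as C4 with a charge of -0.07 e at the transition state of the fluoro member, beside C4 with a charge of -0.05 e at the transition state of the trifluoromethyl member. C1 is the atom next to the varied group, and here the charge on C1 at the transition state of the trifluoromethyl member, -0.22 e, is more positive than that at the transition state of the fluoro member, -0.28 e.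

What goes along with the barrier in this pair?

In this pair the lower barrier in electronic energy above the separated molecules at ωB97M-V/def2-TZVP//B3LYP-D3(BJ)/def2-SVP in the gas phase goes with the less negative charge on C1 at the transition state.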